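`CC(C)Oc1c[cH:1][cH:2][cH:11][c:10]1[O:4][CH2:8][CH:7]=[CH2:13]>>CC(C)OC1=C[CH:1]=[CH:2][C@H:11]([CH2:13][CH:7]=[CH2:8])[C:10]1=[O:4]`

`COC[c:3]1[c:10]([O:4][CH2:8][CH:7]=[CH2:13])[cH:11][cH:2][cH:1][cH:12]1>>COC[C:3]1=[CH:12][CH:1]=[CH:2][C@@H:11]([CH2:13][CH:7]=[CH2:8])[C:10]1=[O:4]`

The pair shown is made of two reactions of a single class: from left to right as drawn, a Claisen-type [3,3]-sigmatropic rearrangement of an allyl vinyl or allyl aryl ether, sulfide or amine each time.

The isopropoxy member and the methoxymethyl member share one reacting core, with the same labels in both. On the left-hand side of each stands an allyl aryl ether: the benzene ring carbon C10 carries O4, O4 carries C8, C8 is joined to C7, and C7 is double-bonded to the terminal carbon C13. The right-hand side of each is a cyclohexadienone, a six-membered ring with a ketone and two ring double bonds. There, C11-C13 is the new bond, which places the allyl chain on the ring carbon C11, and O4-C8 is lost. C10-O4 rises to a double bond, as does C8-C7, while C7-C13 drops to a single bond. In the ring, C11-C10 and C11-C2 drop to single bonds and C2-C1 rises to a double bond. In the methoxymethyl member, C10-C3 and C1-C12 also drop to single bonds. The one changed group sits on the ring neighbour of C10 other than C11. In the isopropoxy member, it is an isopropoxy group, joined through its oxygen to an unlabelled ring carbon; in the methoxymethyl member, it is a methoxymethyl group, joined through its methylene carbon to C3. On the right-hand side of each, that group stands on a doubly bonded ring carbon next to the carbonyl carbon C10.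

Lower means more negative or less positive, and a lower member is named only where the two differ by more than 1.0 kcal/mol; the level B3LYP-D3(BJ)/def2-SVP and the gas phase are common to the four reaction energies; neither kind of energy has structures of its own: structures and harmonic frequencies are those of B3LYP-D3(BJ)/def2-SVP; for both members the reaction energy is taken between the reactant and the product, each at its lowest located minimum, right-hand side less left-hand side; a molecule's zero-point-corrected energy takes in, beside the electronic energy, the energy that its harmonic vibrations keep at absolute zero. Taken in electronic energy, the reaction energy is 7.4 kcal/mol in the isopropoxy member's case and 8.9 kcal/mol in the methoxymethyl member's: the isopropoxy member is lower in reaction energy by 1.5 kcal/mol. The isopropoxy member's reaction energy in the zero-point-corrected energy amounts to 6.8 kcal/mol, the methoxymethyl member's to 8.2 kcal/mol: a difference of 1.4 kcal/mol, and the isopropoxy member lies lower. Run the methoxymethyl member's reaction forwards and the isopropoxy member's backwards, on paper: the energy of that exchange is the methoxymethyl member's reaction energy less the isopropoxy member's. From electronic energy to the zero-point-corrected energy, -0.6 kcal/mol is the shift of the isopropoxy member's reaction energy and -0.7 kcal/mol that of the methoxymethyl member's; the difference was +1.5 kcal/mol and becomes +1.4 kcal/mol: a change of 0.1 kcal/mol. The count for this class covers 1,477 pairs built from 1,515 reactions: 0.2 kcal/mol is the median size of a difference's change, 0.4 kcal/mol that of a reaction energy's shift; in eight pairs out of ten the change is 0.4 kcal/mol or less; a lower member can be named in electronic energy in 1,083 pairs: in the zero-point-corrected energy the same member is lower in 1,047, the other in none, and the call is too close in 36; this pair is part of that count. For one more pair from the class, the difference in electronic energy serves as the estimate in the zero-point-corrected energy, to within 0.4 kcal/mol eight times out of ten; the ranking is kept in 1,047 of 1,083 ranked pairs; the 0.2 kcal/mol of a difference compares with 0.4 kcal/mol for a reaction energy on its own: at least double; the 0.4 kcal/mol reflects how the differences scatter, not how accurate the harmonic treatment is. In this pair the difference changes by 0.1 kcal/mol, within the rule's 0.4 kcal/mol; in electronic energy as in the zero-point-corrected energy, the lower reaction energy belongs to the isopropoxy member.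

How often such an estimate holds was counted on some computed cases of the class; for further cases it may hold less often.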